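The forecaster thought of one six-membered ring and one carbon-carbon triple bond on seeing `CC(C)O[c:2]1[n:8][n:1][cH:4][n:10][n:6]1.C[C:11]#[CH:7]>>CC(C)O[C@@:2]12[N:8]=[N:1][C@@H:4]([N:10]=[N:6]1)[C:11](C)=[CH:7]2`. As drawn, from left to right, this step is a Diels-Alder reaction of an azine with an alkyne. Partner A is `CC(C)O[c:2]1[n:8][n:1][cH:4][n:10][n:6]1`, which bears N1, C2, C4, N6, N8 and N10, and partner B is `[CH:7]#[C:11]C`, which bears C7 and C11.

What can be read off the drawing? C2 carries the isopropoxy group and C4 carries a hydrogen. On partner B, C11 carries the methyl group and C7 carries a hydrogen. The new bonds are C2-C7 and C4-C11. In the product, C2 and C4 are joined by three bridges: N8 and N1, N6 and N10, and C7 and C11. As drawn, N8-N1 and N6-N10 rise to double bonds, while C2-N6, C2-N8, N10-C4 and N1-C4 drop to single bonds. C7-C11 is drawn as a double bond in the product.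

What should one make of the groups? The forecaster reasoned that the isopropoxy group on C2 would push electron density into the ring and, mistakenly, that this would leave C2 less electrophilic than C4; such a donor in fact enriches the adjacent nitrogens and the far carbon, C4, rather than the carbon that bears it. It reasoned that the methyl group on C11 would make C7 the more nucleophilic end of partner B. From its mistaken ranking of the ring carbons, the forecaster judged that the drawn pairing of C7 with C2 and C11 with C4 would split the preferred contacts. It expected the bond to the open C4 to be further advanced than the bond to C2, and it expected C4-C11 to be the shorter contact at the transition state. The isopropoxy group should also raise the barrier, and the methyl group on partner B should lower it slightly. The forecaster concluded that the transition state would sit at a central position along the path.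

How long are the new contacts at the saddle point? The optimised structure has a C2-C7 distance of 2.12 Å at the transition state; the forecast of 2.35 Å for C2-C7 proved 0.23 Å too long. On the other new bond, the same structure shows a C4-C11 distance of 2.14 Å. The forecast of 2.15 Å for C4-C11 proved 0.01 Å too long, which counts as a hit. The path ends with a C2-C7 distance of 1.49 Å at the product end of the path and a C4-C11 distance of 1.50 Å.

Where do the frontier orbitals of the two molecules lie? The energies come next, and unless something else is named, barriers are counted from the complex of the two partners and given in electronic energy, in the gas phase, at ωB97M-V/def2-TZVP//B3LYP-D3(BJ)/def2-SVP. Partner A has the HOMO of partner A at -6.4 eV at B3LYP-D3(BJ)/def2-SVP and the LUMO of partner A at -2.9 eV at B3LYP-D3(BJ)/def2-SVP. Partner B has the HOMO of partner B at -7.3 eV at B3LYP-D3(BJ)/def2-SVP and the LUMO of partner B at 1.3 eV at B3LYP-D3(BJ)/def2-SVP. The gap from the HOMO of partner B to the LUMO of partner A at B3LYP-D3(BJ)/def2-SVP, 4.4 eV, is smaller than the gap from the HOMO of partner A to the LUMO of partner B at B3LYP-D3(BJ)/def2-SVP, 7.7 eV.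

How much charge moves between the partners? Here the bond orders are of Wiberg's kind, in the IAO basis and the charges are IAO charges, at B3LYP-D3(BJ)/def2-SVP. Partner A has taken up 0.09 e of charge at the transition state, and partner B has given up 0.09 e of charge at the transition state. On the ring, the path opens with C2 with a charge of 0.41 e at the reactant end of the path, and the saddle point holds C2 with a charge of 0.37 e at the transition state. On the alkyne, the path opens with C7 with a charge of -0.26 e at the reactant end of the path, and the saddle point holds C7 with a charge of -0.21 e at the transition state.

What does it cost to reach the saddle point? Bending the two molecules into shape is the first item: the electronic distortion energy of partner B at B3LYP-D3(BJ)/def2-SVP in the gas phase, 12.0 kcal/mol, is smaller than that of partner A, 21.2 kcal/mol. Against this stands an electronic interaction energy of -16.8 kcal/mol between the two distorted partners at the transition state at B3LYP-D3(BJ)/def2-SVP in the gas phase. The 21.2 kcal/mol of electronic energy to distort partner A, the 12.0 kcal/mol of electronic energy to distort partner B and the electronic interaction energy of -16.8 kcal/mol between them add up to the barrier of 16.4 kcal/mol in electronic energy above the separated molecules at B3LYP-D3(BJ)/def2-SVP in the gas phase. The height of the step in the calculation is a 25.3 kcal/mol barrier at ωB97M-V/def2-TZVP//B3LYP-D3(BJ)/def2-SVP in the gas phase, in electronic energy, above the complex of the two partners. The blind forecast of 22.0 kcal/mol for the barrier in electronic energy above the complex of the two partners at ωB97M-V/def2-TZVP//B3LYP-D3(BJ)/def2-SVP in the gas phase proved 3.3 kcal/mol too low. The step as a whole carries a reaction energy of -26.1 kcal/mol at ωB97M-V/def2-TZVP//B3LYP-D3(BJ)/def2-SVP in the gas phase, in electronic energy, between the minima at the two ends of the path.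

How does the path run, and how far has it come at the saddle point? The path runs in one stage, and along the path C4-C11 and C2-C7 change together. The new bonds stand at a bond order of 0.34 for C2-C7 at the transition state and a bond order of 0.34 for C4-C11. At the transition state, C2-C7 and C4-C11 are about equally far along. The nitrogen-nitrogen links of the ring show a bond order of 1.58 for N6-N10 at the transition state and a bond order of 1.63 for N8-N1. Around C2 the ring has a bond order of 1.19 for C2-N6 and a bond order of 1.17 for C2-N8. Around C4 it has a bond order of 1.26 for N10-C4 and a bond order of 1.23 for N1-C4. The link between the alkyne carbons stands at a bond order of 2.44 for C7-C11. The two forming bonds have made 33% of their change in bond order on average. The blind forecast that the transition state would be central does not hold: this is an early transition state.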